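Student: How high is the barrier for moving the hydroxyl group of this acid over to the alkene carbon, and what does the transition state look like?

Let us begin with what the forecaster could see, and what not. It had the two drawn structures, the list of bonds that change, the level of theory and the medium. It had no energy, no distance and no bond order from the calculation. What it said was reasoned from the drawings alone.

The drawings themselves are quickly read. The reactant is `C/C=C(/N)C(=O)O`, with labels `C/[CH:7]=[C:6](/N)[C:5](=[O:1])[OH:4]`. The carboxyl carbon C5 carries the carbonyl oxygen O1 and the hydroxyl oxygen O4. C5 is bonded to C6, which bears the amino group, and C6 is doubly bonded to C7, which bears a methyl group and one hydrogen. The product is `C[CH:7]([OH:4])[C:6](N)=[C:5]=[O:1]`. In it O4, still with its hydrogen, sits on C7. On the way C7-O4 forms and C5-O4 breaks. C6-C7 drops to a single bond, and C5-C6 rises to a double bond. The atoms O4, C5, C6 and C7 make up a ring of four atoms at the transition state, with the oxygen bridging the two outer carbons of the three-carbon chain.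

Now the forecast. The forecaster reasoned that a shift of a group across three carbons through so small a ring should be electronically unfavourable. It thought that the lone pairs on O4 could give the bridged arrangement little support, because both partial bonds would be poorly aligned. The forecaster argued that the amino group on C6 would push electron density toward C7, so that C7 should be a poor place for an arriving oxygen with negative character. The forecaster judged that the cumulated product should lie well above the conjugated acid in energy. From an energy-consuming step with an unfavourable transition state it expected a high barrier. It also expected a transition state close to the product in character, in which the departing bond would already be long and the forming bond would still be rather long.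

Then the calculation. As to the course of the shift, the path has a single stage. For the geometry of the four-membered ring the calculation gives 1.86 Å for C7-O4 and 1.62 Å for C5-O4 at the transition state. For reference, the breaking bond starts from a C5-O4 distance of 1.34 Å at the reactant end of the path, and the forming bond ends at a C7-O4 distance of 1.42 Å at the product end of the path.

To say how far each bond has come we need a definition: by bond order is meant the Wiberg bond order in the IAO basis, by charge the IAO charge, at B3LYP-D3(BJ)/def2-SVP. On that scale the calculation finds that C7-O4 has made 50% of its change in bond order at the transition state, and that C5-O4 has made 43% of its change in bond order. For the pair as a whole, the two forming and breaking bonds have made 46% of their change in bond order on average. The calculation also gives a synchronicity of 0.93 at the transition state. The charges are worth a look at the carbon that receives the oxygen. There the calculation gives C7 with a charge of -0.17 e at the reactant end of the path and then C7 with a charge of 0.13 e at the transition state.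

Now your question about the height. A word on conventions is needed here: unless something else is named, an energy here is an electronic energy at ωB97M-V/def2-TZVP on geometries from B3LYP-D3(BJ)/def2-SVP in the gas phase, and a barrier is counted from the minimum at the reactant end of the path. For the hydroxyl shift the calculation gives a 70.8 kcal/mol barrier in electronic energy above the minimum at the reactant end of the path at ωB97M-V/def2-TZVP//B3LYP-D3(BJ)/def2-SVP in the gas phase. You may ask how much this depends on the functional: on this one geometry the barrier in electronic energy above the minimum at the reactant end of the path in the gas phase comes to 71.5 kcal/mol at B3LYP-D3(BJ)/def2-SVP, 74.2 kcal/mol at M06-2X/def2-TZVP and 70.8 kcal/mol at ωB97M-V/def2-TZVP. For the two ends of the path the calculation gives a reaction energy of 31.8 kcal/mol in electronic energy between the minima at the two ends of the path at ωB97M-V/def2-TZVP//B3LYP-D3(BJ)/def2-SVP in the gas phase.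

That leaves the verdicts, one guess at a time. On the height of the climb, the blind forecast of 55.0 kcal/mol for the barrier in electronic energy above the minimum at the reactant end of the path at ωB97M-V/def2-TZVP//B3LYP-D3(BJ)/def2-SVP in the gas phase came out 15.8 kcal/mol too low. On the forming bond, the blind forecast of 2.00 Å for C7-O4 at the transition state came out 0.14 Å too long, which counts as a hit. On the breaking bond, the forecast of 1.95 Å for C5-O4 came out 0.33 Å too long. On where the transition state lies along the path, the blind forecast that the transition state would be late does not hold: the transition state is central.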